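`O=C1N(Cc2cccc(C(F)(F)F)c2)[C@@H](CCc2ccccc2)[CH2:2][N:7]([C:6](=[O:4])[c:5]2c(F)ccc[cH:3]2)[CH2:1]1`

The moving part is the C6-N7 bond, which joins an ortho-fluorinated benzoyl group to the non-lactam ring nitrogen of a piperazinone. `O=C1N(Cc2cccc(C(F)(F)F)c2)[C@@H](CCc2ccccc2)[CH2:2][N:7]([C:6](=[O:4])[c:5]2c(F)ccc[cH:3]2)[CH2:1]1` The step is a rotation around the carbon-nitrogen bond of a tertiary amide. N7 also holds the ring methylenes C1 and C2; C1 is bonded to the lactam carbonyl carbon, and C2 to the ring carbon that carries the phenylethyl chain. Before the turn C2 stands on the side of O4, and after the turn C1 does. A neural network potential named OrbMol v2 supplied energies and coordinates.

Given the kind of step, the drawing and a short note on the start, and no number, the forecaster began from a simple tertiary benzamide, whose turn broke the donation of the nitrogen lone pair into the carbonyl. It judged that the lactam carbonyl next to C1 withdrew electron density and made N7 a poorer donor, and that the aryl ring competed for the carbonyl, which together pulled its estimate slightly below the benzamide value. The ortho fluorine added some crowding near the saddle point, but the forecaster reasoned that the ring could swing away, so it allowed only a small increase. For the end form, it weighed the more crowded C2 arriving near the aryl ring against a weak attraction between the more acidic hydrogens on C1 and O4, itself partly offset by closer repulsion of the carbonyl dipoles, and it settled on an end form slightly lower than the start. At the transition state it pictured the partial double bond lost and the nitrogen beginning to pyramidalize, which led it to a lengthened C6-N7 bond.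

Gas-phase electronic energy is meant, counted from the first minimum. The calculation returns a barrier of 16.9 kcal/mol, with 15.8 kcal/mol for the reverse step. The path started from one initial conformer. The end lies 1.1 kcal/mol above the start. OrbMol v2 imitates ωB97M-V/def2-TZVPD.

The geometry along the path begins with the axis. C6-N7 moves from 1.36 Å through 1.44 Å at the saddle point to 1.36 Å. The torsions then follow the ring atoms on N7 as they pass O4. The torsion angle O4-C6-N7-C1 goes from about 160° before the turn to 64° at the saddle point and to about 0° after the turn. The torsion O4-C6-N7-C2 reads -60° at the saddle point, against about 0° before the turn and about -165° after the turn. At the transition state both groups on N7 lean toward O4, one on each face of the carbonyl plane. At the saddle point the sum of the three bond angles at N7 comes to about 335°; it is 358° before the turn and 359° after the turn. Just one of the two paths over the top was computed. C6-O4 moves from 1.22 Å through 1.21 Å at the transition state to 1.22 Å. C6-C5 turns as well on the way, and the tilt about C6-C5, counted from flat, moves from about 45° through about 25° in the transition state to about 50°.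

The forecast can now be scored. The guess for the barrier, 14.5 kcal/mol, was 2.4 kcal/mol too low. The guess for the end minus the start, -0.4 kcal/mol, was 1.5 kcal/mol too low. The guess of 1.44 Å for the axis at the saddle point met the computed value.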